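Notes to self, structures first: `CO[C:5]1=[C:8](F)[CH2:9][N:4]=[N:1][CH2:6]1>>CO[C:5]([C:8](F)=[CH2:9])=[CH2:6].[N:4]#[N:1]`. On the left is a six-membered ring of four carbons and two nitrogens, with a methoxy group on C5 and a fluorine on C8. These two substituted carbons are joined by the carbon-carbon double bond of the ring, C8-C5. Next to them sit two methylene carbons: C9 on the side of C8, and C6 on the side of C5. C9 carries the bond to N4, C6 carries the bond to N1, and N1-N4 is the other double bond of the ring. Each methylene carbon bears two hydrogens and no other group. The right side has two molecules: an open-chain diene that keeps the methoxy group and the fluorine, and dinitrogen.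

As drawn, from left to right, this step is a retro-Diels-Alder loss of dinitrogen from a 3,6-dihydropyridazine to a diene.

Reading the change bond by bond: C9-N4 and C6-N1 break, so the ring opens and dinitrogen leaves. C9-C8 and C5-C6 each rise to a double bond, C8-C5 drops to a single bond, and N1-N4 rises to a triple bond.

The saddle point and the minima on both sides were optimised at B3LYP-D3(BJ)/def2-SVP, and every other level here is a single point on those geometries. What is open: how high is the saddle point above the ring, how far does that number differ from level to level, and how much energy separates the two sides of the reaction?

The level is B3LYP-D3(BJ)/def2-SVP in the gas phase and the energies are given in electronic energy, unless something else is named; a barrier is counted from the reactant at its lowest located minimum.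

Shifts come first, one level at a time. Going from B3LYP-D3(BJ)/def2-SVP to B3LYP/def2-SVP//B3LYP-D3(BJ)/def2-SVP, in electronic energy in the gas phase, moves the barrier, counted from the reactant at its lowest located minimum, by 0.1 kcal/mol, which counts as about the same. For the other single point, going from B3LYP-D3(BJ)/def2-SVP to M06-2X/def2-TZVP//B3LYP-D3(BJ)/def2-SVP, in electronic energy in the gas phase, raises the barrier, counted from the reactant at its lowest located minimum, by 1.2 kcal/mol.

As for the height of the saddle point, the barrier in electronic energy above the reactant at its lowest located minimum in the gas phase, always with the saddle point and the minima on both sides as optimised at B3LYP-D3(BJ)/def2-SVP, comes to 12.4 kcal/mol at B3LYP-D3(BJ)/def2-SVP, 12.5 kcal/mol at B3LYP/def2-SVP and 13.6 kcal/mol at M06-2X/def2-TZVP.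

Last, the two sides of the reaction. The calculation arrives at a reaction energy in electronic energy between the separate, relaxed molecules of the two sides at B3LYP-D3(BJ)/def2-SVP in the gas phase that comes to -38.6 kcal/mol. Next comes a reaction energy in electronic energy between the separate, relaxed molecules of the two sides at B3LYP/def2-SVP//B3LYP-D3(BJ)/def2-SVP in the gas phase that comes to -42.4 kcal/mol. The third value is a reaction energy in electronic energy between the separate, relaxed molecules of the two sides at M06-2X/def2-TZVP//B3LYP-D3(BJ)/def2-SVP in the gas phase that comes to -45.3 kcal/mol.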